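`COC(OC)[C:3](=O)[O:5]/[C:6](C)=[CH:1]\[C:9](C(F)(F)F)=[O:2]`

How high is the barrier of the step below at each of five levels of theory, when the structures are optimised at only one of them?

C3 is the carbonyl carbon of the acyl group and carries the dimethoxymethyl group; in the reactant it is bonded to O5. O5 sits on C6, which also bears a methyl group and is double-bonded to C1. C1 is joined to C9, which carries the trifluoromethyl group and the carbonyl oxygen O2. The reaction as drawn is `COC(OC)[C:3](=O)[O:5]/[C:6](C)=[CH:1]\[C:9](C(F)(F)F)=[O:2]>>COC(OC)[C:3](=O)[O:2]/[C:9](C(F)(F)F)=[CH:1]\[C:6](C)=[O:5]`. The step drawn here, read from left to right, is a 1,5-shift of an acyl group between the two oxygens of an enol ester of a 1,3-dicarbonyl compound. O2-C3 forms and O5-C3 breaks. C9-C1 rises to a double bond and C6-O5 rises to a double bond, while O2-C9 drops to a single bond and C1-C6 drops to a single bond.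

The saddle point and the minima on both sides were optimised at B3LYP-D3(BJ)/def2-SVP; every other level is a single point on those geometries. What energy does the saddle point have relative to the reactant at each level, and what separates the two sides of the step?

Unless something else is named, an energy here is an electronic energy at B3LYP-D3(BJ)/def2-SVP in the gas phase, and a barrier is counted from the reactant at its lowest located minimum. The optimisation level itself gives a 10.3 kcal/mol barrier in electronic energy above the reactant at its lowest located minimum at B3LYP-D3(BJ)/def2-SVP in the gas phase. For the two sides, the calculation has a reaction energy in electronic energy between the separate, relaxed molecules of the two sides at B3LYP-D3(BJ)/def2-SVP in the gas phase that comes to -0.3 kcal/mol.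

Single points on those geometries then yield a 15.4 kcal/mol barrier in electronic energy above the reactant at its lowest located minimum at M06-2X/6-311+G(d,p)//B3LYP-D3(BJ)/def2-SVP in the gas phase. The step here has a reaction energy in electronic energy between the separate, relaxed molecules of the two sides at M06-2X/6-311+G(d,p)//B3LYP-D3(BJ)/def2-SVP in the gas phase that comes to -1.1 kcal/mol. In electronic energy in the gas phase, the change from B3LYP-D3(BJ)/def2-SVP to M06-2X/6-311+G(d,p)//B3LYP-D3(BJ)/def2-SVP raises the barrier, counted from the reactant at its lowest located minimum, by 5.1 kcal/mol.

With a second basis set for that functional, single points on the same geometries yield a 14.9 kcal/mol barrier in electronic energy above the reactant at its lowest located minimum at M06-2X/6-31G(d)//B3LYP-D3(BJ)/def2-SVP in the gas phase. The value for the two sides is a reaction energy in electronic energy between the separate, relaxed molecules of the two sides at M06-2X/6-31G(d)//B3LYP-D3(BJ)/def2-SVP in the gas phase that comes to -1.6 kcal/mol. In electronic energy in the gas phase, the change from B3LYP-D3(BJ)/def2-SVP to M06-2X/6-31G(d)//B3LYP-D3(BJ)/def2-SVP raises the barrier, counted from the reactant at its lowest located minimum, by 4.6 kcal/mol.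

Another functional comes next, and single points on the same geometries yield a 14.4 kcal/mol barrier in electronic energy above the reactant at its lowest located minimum at ωB97X-D/6-311+G(d,p)//B3LYP-D3(BJ)/def2-SVP in the gas phase. Across the step, the calculation has a reaction energy in electronic energy between the separate, relaxed molecules of the two sides at ωB97X-D/6-311+G(d,p)//B3LYP-D3(BJ)/def2-SVP in the gas phase that comes to -0.1 kcal/mol. In electronic energy in the gas phase, the change from B3LYP-D3(BJ)/def2-SVP to ωB97X-D/6-311+G(d,p)//B3LYP-D3(BJ)/def2-SVP raises the barrier, counted from the reactant at its lowest located minimum, by 4.1 kcal/mol.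

With a second basis set for that functional, the single points on those geometries yield a 13.4 kcal/mol barrier in electronic energy above the reactant at its lowest located minimum at ωB97X-D/def2-SVP//B3LYP-D3(BJ)/def2-SVP in the gas phase. For the two sides there is a reaction energy in electronic energy between the separate, relaxed molecules of the two sides at ωB97X-D/def2-SVP//B3LYP-D3(BJ)/def2-SVP in the gas phase that comes to -0.6 kcal/mol. In electronic energy in the gas phase, the change from B3LYP-D3(BJ)/def2-SVP to ωB97X-D/def2-SVP//B3LYP-D3(BJ)/def2-SVP raises the barrier, counted from the reactant at its lowest located minimum, by 3.1 kcal/mol.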